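You asked what it costs to swing the benzene ring past the pyrrole, and the answer starts with the neighbours of the joining bond in `Cc1cc[c:2]([Cl:1])[c:10](-[c:5]2[c:4](C(N)=[O:9])cc(-c3ccnc(N)n3)[nH:6]2)[cH:8]1`, where the moving part is C10-C5. Next to the axis, C8 bears a hydrogen, C2 bears a chlorine, N6 bears a hydrogen and C4 bears an acyl carbon. That acyl carbon belongs to a carboxamide with its oxygen at O9, while a methyl group and an aminopyrimidine ring sit away from the bond. The step is the passage of two joined aromatic rings through a common plane. Going through the plane brings C2 past N6 and C8 past C4. A neural network potential named OrbMol v2 produced the energies and geometries.

The forecaster, given the drawing alone, saw a pyrrole crowded on both flanks of the bond, though reckoned that the five-membered ring splayed its neighbours outward and eased matters. In this passage the forecaster judged the contact between the chlorine and the pyrrole hydrogen tight, yet softened a little by electrostatic attraction, while H8 ran into the carboxamide on C4. That route looked the cheaper of the flat passages, because the alternative pushed the chlorine straight against the amide. The amide, it was reasoned, could not stay conjugated with the pyrrole there, and it ought to turn away as the rings came level while the bond and its angles splayed open. The forecaster weighed the lost amide conjugation against conjugation gained between the rings and settled on a moderate barrier rather than a severe one, though above that of a plain ortho-chlorinated biaryl on account of the amide. For the starting shape, the forecaster pictured rings well turned from each other but not fully perpendicular, held there by residual conjugation and by contact between the amide and the face of the benzene ring.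

The potential was trained to match ωB97M-V with def2-TZVPD. Take the shape first. At the outset the angle between the two ring planes is about 55°, at the top 2°, at the finish about 50°. For the twist at the start the guess was 60°, about 5° too wide. The top then has its edges to inspect. On the edge where C2 faces N6, the closest contact at the top is Cl1···H6 at 2.21 Å. On the edge where C8 faces C4, the closest contact at the top is H8···O9 at 2.06 Å. The angle C10-C5-C4 passes from 132° through 132° at the top to 131°. C10-C5 measures 1.48 Å at the top, against 1.48 Å at the outset and 1.47 Å at the finish. At the top the torsion angle C2-C10-C5-C4 comes to 177°. Now the energies. The measure is gas-phase electronic energy, from the starting minimum. The path runs over a saddle point 4.4 kcal/mol above the start. The path was followed from one starting conformer. The guess for the barrier, 9.5 kcal/mol, ended up 5.1 kcal/mol too high. The end minus the start comes to 0.3 kcal/mol, and the two count as level. Only this passage was computed, not the one that brings C2 past C4.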